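`Cc1cc(-c2ncco2)c[n:7][c:3]1[N:2]=[N+:1]=[N-:4]`

The question is what "the barrier" of the step below means, and which numbers can be quoted for it.

The molecule carries a six-membered ring with one nitrogen in it, a methyl group on that ring, and a five-membered substituent ring that holds one oxygen and one nitrogen. The azide group stands on C3 through N2, and the ring nitrogen N7 is a direct neighbour of C3. The other ring neighbour of C3 carries the methyl group. The carbon bearing the five-membered substituent is separated from N7 by one further ring carbon. N4 is the terminal nitrogen of the azide chain, which runs N2, N1, N4.

The step as drawn is `Cc1cc(-c2ncco2)c[n:7][c:3]1[N:2]=[N+:1]=[N-:4]>>Cc1cc(-c2ncco2)c[n:7]2[c:3]1[n:2][n:1][n:4]2`. The step drawn here, read from left to right, is an azide-tetrazole ring closure.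

Setting the two sides against each other, N7-N4 forms. C3-N2 gains double-bond character. The product holds a new five-membered ring of one carbon and four nitrogens, fused to the six-membered ring.

Three things are open. From which starting point is the climb counted? How far does the number move when the level of theory changes on the same geometries? And where does the step end, measured from its start?

Unless something else is named, barriers are counted from the reactant at its lowest located minimum and given in electronic energy, in the gas phase, at ωB97M-V/def2-TZVP//B3LYP-D3(BJ)/def2-SVP. The ring closure faces a barrier that comes to 19.6 kcal/mol above the reactant at its lowest located minimum, in electronic energy at ωB97M-V/def2-TZVP//B3LYP-D3(BJ)/def2-SVP in the gas phase.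

The starting point comes next. With one molecule there is no pair of partners to separate. The path has a minimum at its reactant end, and that minimum serves as a starting point of its own. Counted from it, the calculation finds a barrier that comes to 19.6 kcal/mol above the minimum at the reactant end of the path, in electronic energy at ωB97M-V/def2-TZVP//B3LYP-D3(BJ)/def2-SVP in the gas phase.

The level of theory is the next thing to vary, with the geometries held as they are. On the geometries optimised at B3LYP-D3(BJ)/def2-SVP, the saddle point's and those of the minima on both sides, the barrier in electronic energy above the reactant at its lowest located minimum in the gas phase comes to 20.0 kcal/mol at B3LYP-D3(BJ)/def2-SVP, 17.4 kcal/mol at B3LYP-D3(BJ)/6-31G(d), 19.9 kcal/mol at B3LYP-D3(BJ)/def2-TZVP, 21.4 kcal/mol at ωB97X-D/def2-SVP and 19.6 kcal/mol at ωB97M-V/def2-TZVP. Each of these values can also be set against the level that produced the geometries. For one alternative basis set with the same functional, in electronic energy in the gas phase, the change from B3LYP-D3(BJ)/def2-SVP to B3LYP-D3(BJ)/6-31G(d)//B3LYP-D3(BJ)/def2-SVP lowers the barrier, counted from the reactant at its lowest located minimum, by 2.6 kcal/mol. For the other, in electronic energy in the gas phase, the change from B3LYP-D3(BJ)/def2-SVP to B3LYP-D3(BJ)/def2-TZVP//B3LYP-D3(BJ)/def2-SVP moves the barrier, counted from the reactant at its lowest located minimum, by 0.1 kcal/mol: the two values count as about the same. For the other functional on the original basis set, in electronic energy in the gas phase, the change from B3LYP-D3(BJ)/def2-SVP to ωB97X-D/def2-SVP//B3LYP-D3(BJ)/def2-SVP raises the barrier, counted from the reactant at its lowest located minimum, by 1.4 kcal/mol.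

Where does the step lead? The ring closure has a reaction energy of 1.0 kcal/mol between the minima at the two ends of the path, in electronic energy at B3LYP-D3(BJ)/def2-SVP in the gas phase. The step also has a reaction energy of -5.0 kcal/mol between the minima at the two ends of the path, in electronic energy at ωB97M-V/def2-TZVP//B3LYP-D3(BJ)/def2-SVP in the gas phase.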